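When somebody quotes "the barrier" of a step, which number do they mean, given that one saddle point can carry several?

Start with the bonds to be made and broken in `C/[CH:3]=[CH:2]/[CH-:6][N+:5]#[C:1]c1cccc(C#N)c1>>C[C@@H:3]1[CH:2]=[CH:6][N:5]=[C:1]1c1cccc(C#N)c1`. C1-C3 forms, and it is the one new bond drawn. C2-C3 drops to a single bond, C1-N5 drops to a double bond, and C6-C2 rises to a double bond. The negative charge drawn on C6 and the positive charge drawn on N5 are gone from the product. The methyl group stays on C3, and the cyano-bearing benzene ring stays on C1. The product holds a five-membered ring containing one nitrogen atom.

As drawn, from left to right, this step is a 1,5-electrocyclisation of a C-vinyl nitrile ylide.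

How high does the saddle point lie? How far does that figure move when the kind of energy changes, when the level of theory changes, and when the medium changes?

The level is ωB97M-V/def2-TZVP//B3LYP-D3(BJ)/def2-SVP in the gas phase, the energies are given in electronic energy and a barrier is counted from the reactant at its lowest located minimum, unless something else is named. The step then has a barrier of 9.5 kcal/mol above the reactant at its lowest located minimum, in electronic energy at ωB97M-V/def2-TZVP//B3LYP-D3(BJ)/def2-SVP in the gas phase.

Let us walk from that bare electronic energy through the other kinds. With zero-point energy included, the step shows a barrier of 9.3 kcal/mol above the reactant at its lowest located minimum, in electronic energy with zero-point energy at ωB97M-V/def2-TZVP//B3LYP-D3(BJ)/def2-SVP in the gas phase. In enthalpy, the step shows a barrier of 8.6 kcal/mol above the reactant at its lowest located minimum, in enthalpy at ωB97M-V/def2-TZVP//B3LYP-D3(BJ)/def2-SVP in the gas phase. Free energy comes next, and the step carries a barrier of 10.6 kcal/mol above the reactant at its lowest located minimum, in free energy (harmonic, 1 atm) at ωB97M-V/def2-TZVP//B3LYP-D3(BJ)/def2-SVP in the gas phase.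

In the treatment of low modes after Grimme, each vibration's entropy lies between that of a harmonic oscillator and that of a free rotor, the softer the vibration the closer to the rotor, while zero-point energy and enthalpy stay harmonic. Treated that way, the step has a barrier of 10.3 kcal/mol above the reactant at its lowest located minimum, in free energy (low modes after Grimme, 1 atm) at ωB97M-V/def2-TZVP//B3LYP-D3(BJ)/def2-SVP in the gas phase. The standard state is the remaining choice. Here the step has a barrier of 10.6 kcal/mol above the reactant at its lowest located minimum, in free energy (harmonic, 1 M) at ωB97M-V/def2-TZVP//B3LYP-D3(BJ)/def2-SVP in the gas phase, and also a barrier of 10.3 kcal/mol above the reactant at its lowest located minimum, in free energy (low modes after Grimme, 1 M) at ωB97M-V/def2-TZVP//B3LYP-D3(BJ)/def2-SVP in the gas phase.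

Now keep the geometries and change the level of theory alone. Keeping the structures of the saddle point and of the minima on both sides as B3LYP-D3(BJ)/def2-SVP gave them, the barrier in electronic energy above the reactant at its lowest located minimum in the gas phase is 12.0 kcal/mol at B3LYP-D3(BJ)/def2-SVP, 13.2 kcal/mol at B3LYP/6-31G(d), 11.9 kcal/mol at M06-2X/6-31G(d), 11.4 kcal/mol at ωB97X-D/def2-TZVP and 9.5 kcal/mol at ωB97M-V/def2-TZVP. Each of these can be set against the level that made the geometries. Taking them one by one, going from B3LYP-D3(BJ)/def2-SVP to B3LYP/6-31G(d)//B3LYP-D3(BJ)/def2-SVP, in electronic energy in the gas phase, raises the barrier, counted from the reactant at its lowest located minimum, by 1.2 kcal/mol. Next, going from B3LYP-D3(BJ)/def2-SVP to M06-2X/6-31G(d)//B3LYP-D3(BJ)/def2-SVP, in electronic energy in the gas phase, moves the barrier, counted from the reactant at its lowest located minimum, by 0.1 kcal/mol: the two values count as about the same. Then, going from B3LYP-D3(BJ)/def2-SVP to ωB97X-D/def2-TZVP//B3LYP-D3(BJ)/def2-SVP, in electronic energy in the gas phase, moves the barrier, counted from the reactant at its lowest located minimum, by 0.6 kcal/mol: the two values count as about the same.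

The medium comes last, with two solvents and two continuum models for each. Going from the gas phase to a conductor-like polarizable continuum model of acetonitrile at B3LYP-D3(BJ)/def2-SVP, in electronic energy, moves the barrier, counted from the reactant at its lowest located minimum, by 0.1 kcal/mol: the two values count as about the same. Likewise, going from the gas phase to the SMD (solvation model based on density) continuum model of acetonitrile at B3LYP-D3(BJ)/def2-SVP, in electronic energy, moves the barrier, counted from the reactant at its lowest located minimum, by 0.3 kcal/mol: the two values count as about the same. For the other solvent, going from the gas phase to a conductor-like polarizable continuum model of toluene at B3LYP-D3(BJ)/def2-SVP, in electronic energy, moves the barrier, counted from the reactant at its lowest located minimum, by 0.1 kcal/mol: the two values count as about the same. Finally, going from the gas phase to the SMD (solvation model based on density) continuum model of toluene at B3LYP-D3(BJ)/def2-SVP, in electronic energy, moves the barrier, counted from the reactant at its lowest located minimum, by 0.8 kcal/mol: the two values count as about the same.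

That leaves the place where the step leads. The step ends with a reaction energy of -49.4 kcal/mol between the minima at the two ends of the path, in electronic energy at ωB97M-V/def2-TZVP//B3LYP-D3(BJ)/def2-SVP in the gas phase. The calculation also gives a reaction energy of -40.8 kcal/mol between the minima at the two ends of the path, in electronic energy at B3LYP-D3(BJ)/def2-SVP in the gas phase.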